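The bonds to be made and broken in this step are read off the drawn reaction, `CS[C:9](=[S:4])[O:8][C@@H:3](C(C)(C)C)[CH2:7][N+](=O)[O-]>>CS[C:9]([SH:4])=[O:8].CC(C)(C)/[CH:3]=[CH:7]\[N+](=O)[O-]`. H7-S4 forms, H7-C7 breaks and C3-O8 breaks. Three further bonds change their order: C7-C3 rises to a double bond, O8-C9 rises to a double bond and C9-S4 drops to a single bond. The step drawn here, read from left to right, is a Chugaev elimination. In the reactant, C9 carries the methylthio group, is doubly bonded to S4 and is joined through O8 to C3. C3 bears the tert-butyl group, and its neighbour C7 bears the nitro group and H7. One product has C9 holding S4, O8 and the methylthio group, with the former H7 now on S4; the other is an alkene with C3 and C7 as its doubly bonded carbons.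

The saddle point and the minima on both sides were optimised at B3LYP-D3(BJ)/def2-SVP in the gas phase. At the saddle point the reacting atoms S4, H7, C7, C3, O8 and C9 form a ring of six atoms. Every other level here is a single point on those optimised structures. How high is the barrier at the level of the optimisation? What do B3LYP-D3(BJ)/6-31G(d) and M06-2X/6-311+G(d,p) give for this saddle point, and how far does each of their barriers differ from that value?

For the energies that now come in, energies are given in electronic energy at B3LYP-D3(BJ)/def2-SVP in the gas phase, unless something else is named, and a barrier is counted from the reactant at its lowest located minimum. The calculation assigns this saddle point a 40.5 kcal/mol barrier in electronic energy above the reactant at its lowest located minimum at B3LYP-D3(BJ)/def2-SVP in the gas phase. The single point that changes only the basis set yields a 41.6 kcal/mol barrier in electronic energy above the reactant at its lowest located minimum at B3LYP-D3(BJ)/6-31G(d)//B3LYP-D3(BJ)/def2-SVP in the gas phase. The single point that changes functional and basis set yields a 48.5 kcal/mol barrier in electronic energy above the reactant at its lowest located minimum at M06-2X/6-311+G(d,p)//B3LYP-D3(BJ)/def2-SVP in the gas phase.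

Now the reaction energies of the step. The level of the optimisation delivers a reaction energy in electronic energy between the separate, relaxed molecules of the two sides at B3LYP-D3(BJ)/def2-SVP in the gas phase that comes to 19.9 kcal/mol. The single point that changes only the basis set delivers a reaction energy in electronic energy between the separate, relaxed molecules of the two sides at B3LYP-D3(BJ)/6-31G(d)//B3LYP-D3(BJ)/def2-SVP in the gas phase that comes to 21.7 kcal/mol. The single point that changes functional and basis set delivers a reaction energy in electronic energy between the separate, relaxed molecules of the two sides at M06-2X/6-311+G(d,p)//B3LYP-D3(BJ)/def2-SVP in the gas phase that comes to 21.4 kcal/mol.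

How far, then, does each barrier stand from the one at the level of the optimisation? For the basis set alone, going from B3LYP-D3(BJ)/def2-SVP to B3LYP-D3(BJ)/6-31G(d)//B3LYP-D3(BJ)/def2-SVP, in electronic energy in the gas phase, raises the barrier, counted from the reactant at its lowest located minimum, by 1.1 kcal/mol. For functional and basis set, going from B3LYP-D3(BJ)/def2-SVP to M06-2X/6-311+G(d,p)//B3LYP-D3(BJ)/def2-SVP, in electronic energy in the gas phase, raises the barrier, counted from the reactant at its lowest located minimum, by 8.0 kcal/mol.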